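Student: Which bonds have to be made and which lost in going from left to right across `C[C:7]#[N+:6][CH2-:4].CC(=O)[C:8](C)=[CH2:9]>>CC(=O)[C@@:8]1(C)[C:7](C)=[N:6][CH2:4][CH2:9]1`?

Tutor: Two bonds have to be made, C7-C8 and C4-C9. As drawn, from left to right, this step is a 1,3-dipolar cycloaddition of a nitrile ylide to an alkene. Take the left side one molecule at a time. The ylide is `[CH2-:4][N+:6]#[C:7]C`, and N6 stands between its two reacting ends, holding the formal positive charge. One end is C4, a methylene carbon with the formal negative charge. The other end is C7, which carries a methyl group. Its partner is the ketone `[CH2:9]=[C:8](C)C(C)=O`, whose carbon-carbon double bond joins C8 to C9. C9 is a methylene end, and C8 carries a methyl group and an acetyl group. The right side is one uncharged molecule, `CC(=O)[C@:8]1(C)[CH2:9][CH2:4][N:6]=[C:7]1C`. Its ring has five atoms: C4, N6, C7, C8 and C9. As drawn, no bond between two atoms breaks outright. C8-C9 drops to a single bond, and the triple bond of the ylide appears as a double bond inside the ring, with the methyl-bearing carbon at its ring end. On the right, C8 is a stereocentre, drawn in one configuration.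

A reaction energy here is the product side's energy less the reactant side's, taken between the separate, relaxed molecules of the two sides; the class is one in which two molecules become one; the level is B3LYP-D3(BJ)/def2-SVP in the gas phase, for geometries and harmonic frequencies too. A correction of +5.8 kcal/mol leads from this step's reaction energy of -68.4 kcal/mol in electronic energy to -62.6 kcal/mol with zero-point energy. The correction is a change in zero-point energy, the energy that every vibration keeps even at absolute zero: where two molecules join, part of their translation and rotation turns into new vibrations, which add to the product side's zero-point energy. Across all classes, over 22,029 computed steps in which two molecules become one (none larger than 28 non-hydrogen atoms), the corrections centre on a median of +4.5 kcal/mol, with four in five between +3.4 kcal/mol and +5.6 kcal/mol; for a similar step of a class not counted here: add 4.5 kcal/mol to its electronic reaction energy; margin 1.1 kcal/mol. That margin comes from the classes counted, most of them cycloadditions, and holds less often outside them. The 262 steps counted for this class have their median correction at +6.1 kcal/mol, and four in five of the corrections lie between +5.6 kcal/mol and +6.6 kcal/mol; this step lies inside that range. On a further step of the class the estimate of the reaction energy with zero-point energy is its electronic reaction energy plus 6.1 kcal/mol, give or take 0.5 kcal/mol (how far that range reaches from its median); what the margin covers is the correction's spread, not the error of a reaction energy. Worked on this step, the rule by the count of molecules gives -63.9 kcal/mol; computed: -62.6 kcal/mol; 1.3 kcal/mol apart, outside the count's margin of 1.1 kcal/mol. The class's rule on this step: -68.4 kcal/mol plus 6.1 kcal/mol gives -62.3 kcal/mol, 0.3 kcal/mol from the computed -62.6 kcal/mol, inside the class's margin of 0.5 kcal/mol; the nearer estimate is the class's. With the geometries unchanged, a better level, ωB97M-V/def2-TZVP, gives this step an electronic reaction energy of -75.5 kcal/mol.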